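`Cl[C:1]([CH:3]=[C:6]=[O:9])=[O:8].FC(F)(F)[CH:10]=[O:4]`

I start with the groups. Chlorine sits on C1, and C1 holds O8 by a double bond. C3 stands between C1 and C6. C6 is the ketene carbon, and it carries O9. That partner is `Cl[C:1]([CH:3]=[C:6]=[O:9])=[O:8]`. The trifluoromethyl group sits on C10, and C10 holds O4 by a double bond. That partner is `FC(F)(F)[CH:10]=[O:4]`. The drawing ends at `FC(F)(F)[C@@H:10]1[O:8][C:1](Cl)=[CH:3][C:6](=[O:9])[O:4]1`.

I count what must change. Two bonds form: O8-C10 and C6-O4. As drawn, C1-C3 rises to a double bond. O8-C1 drops to a single bond. C3-C6 drops to a single bond. C10-O4 drops to a single bond. The drawn product has a six-membered ring.

As drawn, from left to right, this step is a [4+2] cycloaddition of an alpha-oxoketene with a carbonyl compound to a 1,3-dioxin-4-one.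

Now I take the forecaster's reasoning, before any number. The forecaster reasoned that C6 would be strongly electrophilic because the acyl chloride group would withdraw electrons. It reasoned that O4 would be the most available nucleophilic site of the aldehyde. So C6-O4 should form first, and O8-C10 should trail. The forecaster expected O8 to become a good donor only once electron density flowed into the acyl chloride part. The forecaster reasoned that attack by O4 alone would give an arrangement too poorly stabilised to persist, so it expected one stage with no intermediate. The forecaster reasoned that the ketene would add this aldehyde readily, and it put a number on the barrier from that. The forecaster judged that both partners would be reasonably polarised, so it expected a central transition state.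

Now the path. What follows is electronic energy at B3LYP-D3(BJ)/def2-SVP in the gas phase wherever nothing else is named, with each barrier counted from the complex of the two partners. By bond order is meant the Wiberg bond order in the IAO basis, by charge the IAO charge.

I watch O8 and C10, and C6 and O4. At 1% of the stretch of the path in which the bonds change the electronic energy at B3LYP-D3(BJ)/def2-SVP in the gas phase is 3.0 kcal/mol above the complex of the two partners, with O8-C10 at 2.31 Å (bond order 0.08), C6-O4 at 2.48 Å (0.05).

Where does the transition state lie? The transition state lies at 53% of the stretch of the path in which the bonds change.

How far along is each new bond there? At the transition state, O8-C10 and C6-O4 are about equally far along.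

Do O8-C10 and C6-O4 change together or one after the other? The blind forecast that C6-O4 would change before O8-C10 along the path does not hold: along the path O8-C10 and C6-O4 change together.

On its position, the blind forecast that the transition state would be central does not hold: judged by how far the bond changes have come at the transition state, 31% on average (under 40% early, over 60% late), the transition state is early; the per cent of the stretch says where it lies on the way, which is another measure.

The blind forecast that the path would run in one stage holds: the path runs in one stage.

How high is the climb? The climb comes out as an 11.0 kcal/mol barrier in electronic energy above the complex of the two partners at ωB97M-V/def2-TZVP//B3LYP-D3(BJ)/def2-SVP in the gas phase. Next to it stands a 7.6 kcal/mol barrier in electronic energy above the complex of the two partners at B3LYP-D3(BJ)/def2-SVP in the gas phase. The blind forecast of 14.0 kcal/mol for the barrier in electronic energy above the complex of the two partners at B3LYP-D3(BJ)/def2-SVP in the gas phase lies 6.4 kcal/mol over the calculated value.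

I return to O8-C10 and C6-O4. At 74% of the stretch of the path in which the bonds change the electronic energy at B3LYP-D3(BJ)/def2-SVP in the gas phase is 2.7 kcal/mol above the complex of the two partners, with O8-C10 at 1.73 Å (bond order 0.59), C6-O4 at 1.69 Å (0.58). At 74% of that stretch the path is not yet at its end: the energy there lies 18.5 kcal/mol above the minimum at the product end of the path. The calculation gives a reaction energy of -15.8 kcal/mol in electronic energy between the minima at the two ends of the path at B3LYP-D3(BJ)/def2-SVP in the gas phase.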